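`C/[N:7]=[N+:3](\C)[N-:4]C1CCC1.FC(F)(F)[C:5]#[CH:2]`

Start with the ring of five reacting atoms at the saddle point, N7, N3, N4, C5 and C2, and put the drawing in front of you at once: `C/[N:7]=[N+:3](\C)[N-:4]C1CCC1.FC(F)(F)[C:5]#[CH:2]>>C[N:7]1[N:3](C)[N:4](C2CCC2)[C:5](C(F)(F)F)=[CH:2]1`.

What can you read off it? On the left stands a chain of three nitrogens. N7 carries a methyl group and is doubly bonded to N3. N3 carries a second methyl group and a formal positive charge. N4 carries a formal negative charge and the cyclobutyl ring. The partner is a terminal alkyne: C5 bears the trifluoromethyl group and C2 bears the hydrogen. Which bonds change? N7-C2 is a new bond, and so is N4-C5. N7-N3 drops to a single bond, and C2-C5 drops to a double bond. The product, as drawn, holds a five-membered ring.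

The step drawn here, read from left to right, is a 1,3-dipolar cycloaddition of an azimine to an alkyne.

Where do the structures come from? The saddle point and the minima on both sides were optimised at B3LYP-D3(BJ)/def2-SVP in gas phase, the geometry's own level. Every other level you meet today is a single point on those structures. Two questions are open. How far does the barrier differ from level to level? And how high is it at each one?

Energies are given in electronic energy at B3LYP-D3(BJ)/def2-SVP in the gas phase, unless something else is named, and a barrier is counted from the separated molecules.

We walk the levels in a fixed order: the same functional with another basis set, then a second functional with that basis set, then a third functional with the basis set of the geometry. What happens at the first stop? Going from B3LYP-D3(BJ)/def2-SVP to B3LYP-D3(BJ)/6-31G(d)//B3LYP-D3(BJ)/def2-SVP, in electronic energy in the gas phase, moves the barrier, counted from the separated molecules, by 0.6 kcal/mol, which counts as about the same. And at the second stop? Going from B3LYP-D3(BJ)/def2-SVP to M06-2X/6-31G(d)//B3LYP-D3(BJ)/def2-SVP, in electronic energy in the gas phase, moves the barrier, counted from the separated molecules, by 1.0 kcal/mol, which counts as about the same. The third stop? Going from B3LYP-D3(BJ)/def2-SVP to PBE0-D3(BJ)/def2-SVP//B3LYP-D3(BJ)/def2-SVP, in electronic energy in the gas phase, lowers the barrier, counted from the separated molecules, by 1.2 kcal/mol.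

Those were the shifts. Now come the barriers themselves, in the same order, beginning from the geometry's own level. The calculation starts you with a barrier in electronic energy above the separated molecules at B3LYP-D3(BJ)/def2-SVP in the gas phase that comes to 6.6 kcal/mol. Next comes a barrier in electronic energy above the separated molecules at B3LYP-D3(BJ)/6-31G(d)//B3LYP-D3(BJ)/def2-SVP in the gas phase that comes to 6.0 kcal/mol. Then you have a barrier in electronic energy above the separated molecules at M06-2X/6-31G(d)//B3LYP-D3(BJ)/def2-SVP in the gas phase that comes to 7.6 kcal/mol. The walk ends with a barrier in electronic energy above the separated molecules at PBE0-D3(BJ)/def2-SVP//B3LYP-D3(BJ)/def2-SVP in the gas phase that comes to 5.4 kcal/mol.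

And the energy of the whole step? Set the separate molecules of the left side against the product, again in the same order. You begin with a -62.9 kcal/mol reaction energy in electronic energy between the separate, relaxed molecules of the two sides at B3LYP-D3(BJ)/def2-SVP in the gas phase. Next stands a -61.7 kcal/mol reaction energy in electronic energy between the separate, relaxed molecules of the two sides at B3LYP-D3(BJ)/6-31G(d)//B3LYP-D3(BJ)/def2-SVP in the gas phase. Then comes a -65.8 kcal/mol reaction energy in electronic energy between the separate, relaxed molecules of the two sides at M06-2X/6-31G(d)//B3LYP-D3(BJ)/def2-SVP in the gas phase. The list closes with a -71.0 kcal/mol reaction energy in electronic energy between the separate, relaxed molecules of the two sides at PBE0-D3(BJ)/def2-SVP//B3LYP-D3(BJ)/def2-SVP in the gas phase. Outside that comparison, ωB97M-V/def2-TZVP, which benchmarks usually find more accurate, gives this step a barrier of 11.4 kcal/mol and a reaction energy of -61.2 kcal/mol on the same geometries.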